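In `CC(C)(NN)[C:4](C)=[O:2].[H][H]>>CC(C)(NN)[CH:4](C)[OH:2]`, the carbonyl carbon C4 carries a methyl group and a neighbouring carbon that bears two methyl groups and a hydrazinyl group, while the carbonyl oxygen O2 is bound to C4 alone. This step is classed by the bonds that change in it: a carbon-hydrogen bond forms, a hydrogen-oxygen bond forms, a hydrogen-hydrogen bond breaks and a carbon-oxygen double bond becomes a single bond; the other members are steps that start from two molecules, taken from a public data set and computed anew, that share this pattern. The class takes in which changing bonds share an atom and leaves out all else in a structure; in size the members go up to 9 non-hydrogen atoms. The ketone `C[C:4](=[O:2])C(C)(C)NN` thus has its carbonyl group between two carbons, and the nitrogen attached to the neighbouring carbon stands two bonds away from C4. That inner nitrogen bears one hydrogen, and the terminal nitrogen bears two. The other molecule, `[H][H]`, is dihydrogen, with its two atoms named Ha and Hb. Ha-Hb breaks; C4-Hb forms at the carbon end of the carbonyl group, O2-Ha forms at the oxygen end, and C4-O2 drops to a single bond. At the saddle point the reacting atoms C4, O2, Ha and Hb form a ring of four atoms. The product `C[CH:4]([OH:2])C(C)(C)NN` is a secondary alcohol: O2 now bears Ha as a hydroxyl group, and C4 now bears Hb and carries four different groups. Both barriers are electronic energies in the gas phase, counted from the separated molecules, on geometries from B3LYP-D3(BJ)/def2-SVP. From B3LYP-D3(BJ)/def2-SVP to ωB97M-V/def2-TZVP this step's barrier goes from 66.0 kcal/mol to 68.8 kcal/mol: by +2.8 kcal/mol. Eight of ten of the 44 steps of its class computed alike show a move between +0.9 kcal/mol and +3.1 kcal/mol, with a median of +2.1 kcal/mol: this step lies inside that span. For a next step computed alike expect the barrier at ωB97M-V/def2-TZVP within 1.2 kcal/mol of its barrier at B3LYP-D3(BJ)/def2-SVP plus the class's median: of the steps counted, eight of ten or more bear that out. With nothing added this step's barriers at B3LYP-D3(BJ)/def2-SVP and at ωB97M-V/def2-TZVP lie 2.8 kcal/mol apart; the class's median added gives a sum of 68.1 kcal/mol, 0.7 kcal/mol away: within the allowance. The 44 steps counted include this step.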